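Student: What sits at the reacting atoms of this step, and which bonds does it change?

Tutor: Begin with the groups on the drawing: `CC(=O)[N-:9]/[N+:2](C)=[N:4]/C.C/[CH:8]=[CH:7]/C>>CC(=O)[N:9]1[N:2](C)[N:4](C)[C@@H:8](C)[C@@H:7]1C`. As drawn, from left to right, this step is a 1,3-dipolar cycloaddition of an azimine to an alkene. The azimine is a chain of three nitrogens. N9 at one end carries an acetyl group and the formal negative charge. The central N2 carries a methyl group and the formal positive charge. N4 at the other end carries a methyl group and is drawn double-bonded to N2. The alkene has its double bond between C7 and C8, and C7 and C8 each carry one methyl group and one hydrogen. The product is a saturated ring of five atoms: N9, N2 and N4 in a row, then C8 and C7, with no formal charge drawn on any of them. N4-C8 is a new bond, joining the methyl-bearing end of the chain to the alkene. N9-C7 is the other new bond, joining the acetyl-bearing end to the alkene. N4-N2 drops to a single bond. C8-C7 drops to a single bond as well. C7 and C8 are stereocentres in the product as drawn. Both levels are run on one set of geometries, from B3LYP-D3(BJ)/def2-SVP; a reaction energy is the difference between the separate, relaxed molecules of the two sides; electronic energies in the gas phase are used throughout. The reaction energy of this step is -45.5 kcal/mol at B3LYP-D3(BJ)/def2-SVP, -36.2 kcal/mol at B3LYP-D3(BJ)/def2-TZVP; the shift is +9.3 kcal/mol. In this class, with 232 steps counted, the shift has a median of +10.0 kcal/mol, eight of ten from +8.5 kcal/mol to +11.5 kcal/mol; among those counted, this step lies inside that span. For a further step of this class, the reaction energy at B3LYP-D3(BJ)/def2-TZVP is estimated as the one at B3LYP-D3(BJ)/def2-SVP plus 10.0 kcal/mol; the margin is 1.5 kcal/mol, as far as that span reaches from the median; it is the shift's spread that the margin measures: how near either level comes to the true value is another matter. For this step the rule yields -45.5 kcal/mol plus 10.0 kcal/mol, that is -35.5 kcal/mol; the value computed at B3LYP-D3(BJ)/def2-TZVP is -36.2 kcal/mol, 0.7 kcal/mol away, inside the margin. This step's reaction energy is better taken from ωB97M-V/def2-TZVP, which on the same geometries gives -48.1 kcal/mol.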